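Look at the starting molecule with me, `[H]/N=[CH:4]\[C:9](C)(O)[C:3](N)=[O:2]`. What sits around the reacting atoms? C9 is a carbon with four substituents: a methyl group, a hydroxyl group, the imine carbon C4 and the amide carbon C3. C4 is doubly bonded to a nitrogen that bears one hydrogen. C3 bears an amino group and the carbonyl oxygen O2.

Now look at the product, `[H]/N=[CH:4]\[O:2]/[C:3](N)=[C:9](\C)O`. Where has the imine carbon gone? It has left C9 and is attached to O2. Read the changes off the two drawings: C4-O2 forms, C9-C4 breaks, C9-C3 rises to a double bond, and C3-O2 drops to a single bond. At the saddle point the reacting atoms C4, C9, C3 and O2 form a ring of four atoms.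

The saddle point and the minima on both sides of it were optimised at B3LYP-D3(BJ)/def2-SVP, and the two other levels are single points on those structures. You need one convention before any energy appears: unless something else is named, an energy here is an electronic energy at B3LYP-D3(BJ)/def2-SVP in the gas phase, and a barrier is counted from the minimum at the reactant end of the path.

What is open, then? How high is the climb for this migration, and how much does its value move when you change the level?

Take the shifts to begin with. According to the calculation, going from B3LYP-D3(BJ)/def2-SVP to M06-2X/def2-TZVP//B3LYP-D3(BJ)/def2-SVP, in electronic energy in the gas phase, raises the barrier, counted from the minimum at the reactant end of the path, by 2.5 kcal/mol. What about the other level? There, going from B3LYP-D3(BJ)/def2-SVP to ωB97M-V/def2-TZVP//B3LYP-D3(BJ)/def2-SVP, in electronic energy in the gas phase, raises the barrier, counted from the minimum at the reactant end of the path, by 2.7 kcal/mol.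

Now the barriers themselves, in the same order of levels: keeping the structures of the saddle point and of the minima on both sides as B3LYP-D3(BJ)/def2-SVP gave them, the barrier in electronic energy above the minimum at the reactant end of the path in the gas phase is 66.3 kcal/mol at B3LYP-D3(BJ)/def2-SVP, 68.8 kcal/mol at M06-2X/def2-TZVP and 69.0 kcal/mol at ωB97M-V/def2-TZVP.

And where does the product end of the path lie? At the geometry's own level the computation yields a 21.5 kcal/mol reaction energy in electronic energy between the minima at the two ends of the path at B3LYP-D3(BJ)/def2-SVP in the gas phase. Next comes a 21.0 kcal/mol reaction energy in electronic energy between the minima at the two ends of the path at M06-2X/def2-TZVP//B3LYP-D3(BJ)/def2-SVP in the gas phase. The third value is a 22.9 kcal/mol reaction energy in electronic energy between the minima at the two ends of the path at ωB97M-V/def2-TZVP//B3LYP-D3(BJ)/def2-SVP in the gas phase.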